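I start with what is drawn: `O=[C:6]=[CH:9]F.COC(C[CH:2]=[O:8])OC>>COC(C[C@H:2]1[C@@H:9](F)[C:6](=O)[O:8]1)OC`. C9 carries a fluorine and one hydrogen and is double-bonded to C6. C6 also holds a double bond to its own oxygen. C2 bears one hydrogen and a double bond to O8. Next to C2 stands a methylene group, and beyond it a carbon with two methoxy groups. Two bonds form: C9-C2 and C6-O8. C9-C6 drops to a single bond, and C2-O8 drops to a single bond. The product holds a four-membered ring with one oxygen in it. As drawn, from left to right, this step is a [2+2] cycloaddition of a ketene with a carbonyl compound to a beta-lactone.

Two questions are open. How high is the saddle point on the way there? And what does "the barrier" mean when one saddle point can carry several numbers?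

I fix the convention now. The level is ωB97M-V/def2-TZVP//B3LYP-D3(BJ)/def2-SVP in the gas phase and the energies are given in electronic energy, unless something else is named; a barrier is counted from the separated molecules. The step carries a barrier in electronic energy above the separated molecules at ωB97M-V/def2-TZVP//B3LYP-D3(BJ)/def2-SVP in the gas phase that comes to 18.5 kcal/mol.

I take one kind of energy at a time. Zero-point energy comes in now. The step shows a barrier in electronic energy with zero-point energy above the separated molecules at ωB97M-V/def2-TZVP//B3LYP-D3(BJ)/def2-SVP in the gas phase that comes to 20.5 kcal/mol. I move to the next kind. I write down a barrier in enthalpy above the separated molecules at ωB97M-V/def2-TZVP//B3LYP-D3(BJ)/def2-SVP in the gas phase that comes to 19.6 kcal/mol. Then the next kind again. I note a barrier in free energy (harmonic, 1 atm) above the separated molecules at ωB97M-V/def2-TZVP//B3LYP-D3(BJ)/def2-SVP in the gas phase that comes to 33.0 kcal/mol.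

The treatment of low modes after Grimme places each vibration's entropy between that of a harmonic oscillator and that of a free rotor, the softer the vibration the closer to the rotor, while zero-point energy and enthalpy stay harmonic. With that treatment I get a barrier in free energy (low modes after Grimme, 1 atm) above the separated molecules at ωB97M-V/def2-TZVP//B3LYP-D3(BJ)/def2-SVP in the gas phase that comes to 33.9 kcal/mol.

The standard state comes next. The harmonic treatment stands at a barrier in free energy (harmonic, 1 M) above the separated molecules at ωB97M-V/def2-TZVP//B3LYP-D3(BJ)/def2-SVP in the gas phase that comes to 31.1 kcal/mol. The low-mode treatment stands at a barrier in free energy (low modes after Grimme, 1 M) above the separated molecules at ωB97M-V/def2-TZVP//B3LYP-D3(BJ)/def2-SVP in the gas phase that comes to 32.0 kcal/mol.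

Now the starting point. Where do I begin the count? There is a second starting point for the two partners. The step then has a barrier in electronic energy above the complex of the two partners at ωB97M-V/def2-TZVP//B3LYP-D3(BJ)/def2-SVP in the gas phase that comes to 21.6 kcal/mol. The same saddle point carries a barrier in free energy (harmonic, 1 atm) above the complex of the two partners at ωB97M-V/def2-TZVP//B3LYP-D3(BJ)/def2-SVP in the gas phase that comes to 26.5 kcal/mol. I also note a barrier in free energy (low modes after Grimme, 1 atm) above the complex of the two partners at ωB97M-V/def2-TZVP//B3LYP-D3(BJ)/def2-SVP in the gas phase that comes to 24.8 kcal/mol.

How far apart do the two zeros lie? Counted from the complex of the two partners the barrier in electronic energy at B3LYP-D3(BJ)/def2-SVP in the gas phase is 6.2 kcal/mol higher than counted from the separated molecules. Keep basis-set superposition in mind: with a double-zeta basis, partners that sit close use each other's basis functions, so the complex and the saddle point both come out a few kcal/mol too low relative to the separated molecules.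

Where does the step lead? The path ends on a -38.3 kcal/mol reaction energy in electronic energy between the minima at the two ends of the path at B3LYP-D3(BJ)/def2-SVP in the gas phase. Beside it stands a -41.0 kcal/mol reaction energy in electronic energy between the minima at the two ends of the path at ωB97M-V/def2-TZVP//B3LYP-D3(BJ)/def2-SVP in the gas phase.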